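In the drawing `[N-:6]=[N+:8]=[O:4].C1CC1[CH:7]=[CH2:9]>>C1CC1[C@@H:7]1[O:4][N:8]=[N:6][CH2:9]1`, a cyclopropyl ring sits directly on C7 of the alkene, and C7 carries one hydrogen beside it, while C9 at the other end of the double bond is a methylene end with two hydrogens. This partner is a three-membered carbon ring carrying a vinyl group. The other partner is nitrous oxide, a chain of three atoms with N6 and O4 at its ends and N8 between them, drawn with a negative charge on N6 and a positive charge on N8. No carbon group or hydrogen sits on any of these three atoms. The two ends of the chain reach across to the two alkene carbons: O4-C7 forms at the substituted carbon, and N6-C9 forms at the methylene end. C7-C9 drops to a single bond, and O4-N8 drops to a single bond. The product is a neutral ring of five atoms. C7 and C9 are now saturated carbons, and the drawn charges on N6 and N8 are gone.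

This reaction's class has a card (the numbers of one class's reactions, counted together), which rests on 32 reactions of our own computing; each is, as drawn, a 1,3-dipolar cycloaddition of nitrous oxide to an alkene; these reactions all pair nitrous oxide with N-allylmaleimide, or a monosubstituted or 1,1-disubstituted alkene; for each the path counted is the one that bonds the substituted carbon of the alkene to the oxygen end of the dipole. Measured from the separated molecules, every barrier here is an electronic energy at ωB97M-V/def2-TZVP//B3LYP-D3(BJ)/def2-SVP in the gas phase. The barriers on the card centre on a median of 27.8 kcal/mol and, for eight of ten, stay between 27.0 kcal/mol and 28.4 kcal/mol. Estimating each member by the median of all the others gives a mean absolute error of 0.6 kcal/mol, and 97% of the members come out within two kcal/mol. Estimated from the other members alone, this reaction's barrier is 27.8 kcal/mol. The barrier that the calculation finds for this reaction is 27.8 kcal/mol. That lies inside the span of the card's middle eight tenths. Estimate and calculation agree to the tenth, where the card's mean error is 0.6 kcal/mol. At the saddle point, O4-C7: between 2.11 Å and 2.23 Å in eight of ten of the card's reactions, 2.12 Å by the card's estimate, 2.15 Å in the calculation; N6-C9: between 1.91 Å and 2.01 Å in eight of ten of the card's reactions, 1.97 Å by the card's estimate, 1.97 Å in the calculation.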